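Which bonds change in the step `CC(C)[C:6](/[CH:7]=[CH:8]\[CH:1]=[CH2:4])=[C:2]=O>>CC(C)[C:6]1=[CH:7][CH:8]=[CH:1][CH2:4][C:2]1=O`, and how high is its barrier?

The isopropyl group sits on C6, and C6 also carries the ketene unit: C6 is double-bonded to C2, and C2 is double-bonded to the oxygen. C2 bears no hydrogen, and neither does C6. At the far end of the chain stands C4, a methylene end with two hydrogens, double-bonded to C1. Between them lie C7, C8 and C1, each bearing one hydrogen.

As drawn, from left to right, this step is a six-electron ring closure of a dienylketene to a cyclohexa-2,4-dienone.

The reactant `[CH2:4]=[CH:1]/[CH:8]=[CH:7]\[C:6](=[C:2]=O)C(C)C` is an open chain of six carbons, which reads C2, C6, C7, C8, C1, C4 from the ketene end. Its double bonds along this chain are C2-C6, C7-C8 and C1-C4, and its single bonds are C6-C7 and C8-C1. The double bond C7-C8 is drawn cis, with C6 and C1 on the same side. The six electrons of the step are counted from those three double bonds. The carbon-oxygen double bond at C2 is drawn on both sides of the arrow.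

One bond forms: C2-C4 closes the chain, joining the ketene carbon to the methylene end. No bond breaks, and every other change is one of order along the chain. C2-C6, C7-C8 and C1-C4 each drop to a single bond. C6-C7 and C8-C1 each rise to a double bond.

What is new in the product `CC(C)[C:6]1=[CH:7][CH:8]=[CH:1][CH2:4][C:2]1=O` is a six-membered carbon ring. C2 is now a ketone carbon bonded to C4 and C6, C4 is a ring methylene between C2 and C1, and C6 is a ring carbon that keeps the isopropyl group.

Both barriers count from the reactant at its lowest located minimum, at B3LYP-D3(BJ)/def2-SVP, with geometries and harmonic frequencies of that level, as an ideal gas at 298.15 K and 1 atm; in this class one molecule passes through the saddle point. From electronic to Gibbs free energy a barrier adds three changes: zero-point energy, thermal enthalpy, and entropy times minus the temperature. 10.4 kcal/mol in electronic energy, 11.7 kcal/mol in free energy: a correction of +1.3 kcal/mol. One molecule keeps its translation and nearly all its rotation: the entropy term alone comes to +2.2 kcal/mol. Four in five of 66 counted reactions of the class show a correction from +0.7 kcal/mol to +2.1 kcal/mol, median +1.3 kcal/mol; here it lies inside that range. Adding 1.3 kcal/mol to the electronic barrier of each of these reactions gave the one in free energy to within 0.8 kcal/mol in at least four cases in five: the margin to keep. For this reaction the sum is 11.7 kcal/mol, the computed barrier 11.7 kcal/mol: a gap of 0.0 kcal/mol, inside the margin.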